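`c1ccc(O[C:4]([CH:8]=[C:10]=[O:5])=[O:2])cc1.[CH:1]#[CH:3]`

I start with the groups on the reacting atoms. C4 carries the phenoxy group and a double bond to O2. C8 stands next to it and bears one hydrogen. C10 is joined to C8 and has a double bond to O5. The other partner is bare: C1 and C3 are the two carbons of acetylene, each with one hydrogen. I write the reaction down: `c1ccc(O[C:4]([CH:8]=[C:10]=[O:5])=[O:2])cc1.[CH:1]#[CH:3]>>c1ccc(O[c:4]2[cH:8][c:10](=[O:5])[cH:3][cH:1][o:2]2)cc1`. The step drawn here, read from left to right, is a [4+2] cycloaddition of an alpha-oxoketene with an alkyne to a 4H-pyran-4-one. Two bonds form, O2-C1 and C10-C3. The product as drawn holds a six-membered ring.

Now the forecaster's thinking. The forecaster reasoned that the ketene carbon C10 would be strongly electrophilic. It reasoned that O2 would be a weak nucleophile. The forecaster expected C10-C3 to change before O2-C1. The forecaster concluded that the path would run in one stage with no intermediate. It argued that the long carbon-oxygen contact would offset the short carbon-carbon one, so the transition state should be central. Acetylene should be a poor partner, and bending it and the ketene toward a ring should cost energy. The phenoxy group on C4 should help, and the forecaster thought the stable product would help too. The forecaster judged the barrier from that balance.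

I turn to the calculation. What follows is electronic energy at B3LYP-D3(BJ)/def2-SVP in the gas phase wherever nothing else is named, with each barrier counted from the complex of the two partners. By bond order is meant the Wiberg bond order in the IAO basis.

I take the shape of the path now. The blind forecast that the path would run in one stage holds: the path runs in one stage.

Where does the transition state lie? The transition state lies at 33% of the stretch of the path in which the bonds change. At the transition state, C10-C3 is further along than O2-C1. On its position, the blind forecast that the transition state would be central does not hold: judged by how far the bond changes have come at the transition state, 25% on average (under 40% early, over 60% late), the transition state is early; the per cent of the stretch says where it lies on the way, which is another measure.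

How high is the climb? The calculation gives a 28.1 kcal/mol barrier in electronic energy above the complex of the two partners at ωB97M-V/def2-TZVP//B3LYP-D3(BJ)/def2-SVP in the gas phase. Beside it stands a 21.1 kcal/mol barrier in electronic energy above the complex of the two partners at B3LYP-D3(BJ)/def2-SVP in the gas phase. The blind forecast of 24.0 kcal/mol for the barrier in electronic energy above the complex of the two partners at B3LYP-D3(BJ)/def2-SVP in the gas phase was 2.9 kcal/mol too high.

Do C10-C3 and O2-C1 change together or one after the other? The blind forecast that C10-C3 would change before O2-C1 along the path has the numbers leaning for it: they put C10-C3 ahead, though not by enough on every measure for a firm call.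

I watch O2 and C1 now, and C10 and C3 with them. 50% into the stretch of the path in which the bonds change, the electronic energy at B3LYP-D3(BJ)/def2-SVP in the gas phase stands at 16.0 kcal/mol above the complex of the two partners; O2-C1 is 2.04 Å long (bond order 0.40), C10-C3 is 1.85 Å long (0.61).

I stay with the same four atoms. 96% into that stretch the energy stands at -33.1 kcal/mol; O2-C1 is 1.50 Å long (bond order 0.95), C10-C3 is 1.52 Å long (1.01). The point at 96% of that stretch is not the path's end: its energy stands 13.3 kcal/mol above the minimum at the product end of the path. The calculation gives a reaction energy in electronic energy between the minima at the two ends of the path at B3LYP-D3(BJ)/def2-SVP in the gas phase that comes to -46.4 kcal/mol.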